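The step as drawn is `CS(=O)(=O)[C:4](C)=[CH2:8].C[C:2](=[O:1])[O:3][OH:5]>>CS(=O)(=O)[C@:4]1(C)[CH2:8][O:5]1.C[C:2]([OH:1])=[O:3]`.

As drawn, from left to right, this step is an epoxidation of an alkene by a peracid (the Prilezhaev reaction).

What sits on the two alkene carbons? The alkene is `[CH2:8]=[C:4](C)S(C)(=O)=O`. Besides its double bond to C8, C4 carries a methyl group and a methylsulfonyl group, the latter bonded through sulfur. C4 has no hydrogen. C8 is a methylene end with two hydrogens and no other substituent. The two ends of this double bond are therefore unequal as drawn.

What sits around the peroxide link? The second molecule is peracetic acid, `C[C:2](=[O:1])[O:3][OH:5]`. C2 carries a methyl group, a double bond to O1 and a single bond to O3. O3 is bonded to O5, and O5 bears H5. O5 is thus the outer oxygen of the link, and O1 is the carbonyl oxygen on C2.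

Which atom of the peracid becomes bonded to the alkene carbons? It is O5. C8-O5 forms, C4-O5 forms, and O5-O3 breaks. C8-C4 drops to a single bond.

What becomes of H5? The O5-H5 bond breaks and H5-O1 forms, in the same step.

What changes on C2? C2-O1 drops to a single bond, and O3-C2 rises to a double bond. The methyl group on C2 and the methylsulfonyl group keep all their bonds.

What is new in the products? The first product, `C[C@@:4]1(S(C)(=O)=O)[CH2:8][O:5]1`, holds a three-membered ring of C4, C8 and O5. C4 now bears the methyl group, the methylsulfonyl group and two ring bonds, and it is a stereocentre as drawn. C8 bears its two hydrogens and two ring bonds. The second product, `C[C:2](=[O:3])[OH:1]`, is acetic acid, with its hydroxyl group at O1.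

Counted from the separated molecules; in this class two molecules meet at the saddle point; all at B3LYP-D3(BJ)/def2-SVP, geometries and harmonic frequencies too, as ideal gases at 298.15 K and 1 atm each.

A Gibbs free energy of activation adds to the electronic barrier the changes in zero-point energy, thermal enthalpy and, times minus the temperature, entropy.

In electronic energy 12.8 kcal/mol, in free energy 23.1 kcal/mol: this reaction's correction comes to +10.3 kcal/mol.

Two molecules become one unit at the saddle point, so free motion turns into vibration: the entropy term alone comes to +10.8 kcal/mol.

177 reactions counted for the class: a median correction of +10.8 kcal/mol, four in five between +10.2 kcal/mol and +11.8 kcal/mol; here it lies inside that range.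

Adding 10.8 kcal/mol to the electronic barrier of each of these reactions gave the one in free energy to within 1.0 kcal/mol in at least four cases in five: the margin to keep.

For this reaction the sum is 23.6 kcal/mol, the computed barrier 23.1 kcal/mol: a gap of 0.5 kcal/mol, inside the margin.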